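All four paths begin from the same pair of molecules, and that much can be read before any calculation: `C/[CH:6]=[N+:9](/C)[O-:4]` and `C/[CH:1]=[N:8]/C`. In the one, C6 is double-bonded to N9, N9 bears a positive formal charge and O4 a negative one. In the other, C1 is double-bonded to N8. Every path joins these two molecules into a single ring of five atoms. On every path C6-N9 drops to a single bond, and C1-N8 does too. That much is common ground.

What has to be known next is which atom meets which. Path 4, drawn as `C/[CH:6]=[N+:9](/C)[O-:4].C/[CH:1]=[N:8]/C>>C[C@@H:6]1[N:9](C)[O:4][C@H:1](C)[N:8]1C`, forms C6-N8 and O4-C1, and its transition state is exo. Path 2, drawn as `C/[CH:6]=[N+:9](/C)[O-:4].C/[CH:1]=[N:8]/C>>C[C@@H:6]1[N:9](C)[O:4][N:8](C)[C@@H:1]1C`, forms C6-C1 and O4-N8, and its transition state is exo too. For path 1 and for path 2 alike: this way round is one of two ways in which these two partners could add; calculation alone does not settle which way such partners take in an experiment. Path 1 also forms C6-C1 and O4-N8, its transition state is endo, and its product is `C[C@@H:6]1[C@@H:1](C)[N:8](C)[O:4][N:9]1C`. Path 3 also forms C6-N8 and O4-C1, its transition state is endo, and its product is `C[C@@H]1ON(C)[C@@H](C)N1C`.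

Three questions stay open. How far have the new bonds come at each transition state? How high is each barrier above the common start? And what, among the quantities that can be set side by side, goes with the barrier?

A claim about how far a bond has come needs a yardstick. By bond order is meant the Wiberg bond order in the IAO basis, by charge the IAO charge, at B3LYP-D3(BJ)/def2-SVP. Begin with the optimised structure on the route drawn for path 4: C6-N8 stands at 45% of its change in bond order at the transition state of path 4, and O4-C1 stands at 38% of its change in bond order. The exo structure of the other bond pair comes next: C6-C1 stands at 59% of its change in bond order at the transition state of path 2, and O4-N8 stands at 36% of its change in bond order. Its endo counterpart has figures of its own: C6-C1 stands at 58% of its change in bond order at the transition state of path 1, and O4-N8 stands at 38% of its change in bond order. That leaves one structure: C6-N8 stands at 39% of its change in bond order at the transition state of path 3, and O4-C1 stands at 48% of its change in bond order. Where on its path does each transition state stand? The transition state is central in all four paths.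

Heights are the next thing to pin down. Barriers are counted from the separated molecules; unless something else is named they are given in electronic energy, in the gas phase, at ωB97M-V/def2-TZVP//B3LYP-D3(BJ)/def2-SVP. How high is each barrier? As computed, in rising order of the barrier in electronic energy above the separated molecules at ωB97M-V/def2-TZVP//B3LYP-D3(BJ)/def2-SVP in the gas phase: path 4, 14.0 kcal/mol; path 3, 21.5 kcal/mol; path 1, 28.2 kcal/mol; path 2, 32.4 kcal/mol. What of the two paths that share their new bonds with path 4's drawing? Path 4 is favoured over path 3, of the paths computed. For the gap between those two, the barrier in electronic energy above the separated molecules at ωB97M-V/def2-TZVP//B3LYP-D3(BJ)/def2-SVP in the gas phase of path 3 lies 7.5 kcal/mol above that of path 4.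

What sets the transition states apart has to be asked one question at a time. Which new bond has come further on the routes that join C6 to C1? At the transition state of path 1, C6-C1 is further along than O4-N8, and at the transition state of path 2, O4-N8 is less advanced than C6-C1.

Charges are the next thing to test. C6 takes a new bond on every path, and O4 does as well. Computed at the saddle points, in rising order of the charge on C6 at the transition state: path 1, -0.03 e, and path 2, -0.02 e, about the same; path 3, 0.04 e, and path 4, 0.05 e, about the same. Does the charge on C6 go along with the barrier here?

Among the four paths, in every pair that differs in both, the lower barrier in electronic energy above the separated molecules at ωB97M-V/def2-TZVP//B3LYP-D3(BJ)/def2-SVP in the gas phase goes with the more positive charge on C6 at the transition state; in two further pairs the barrier differs though that charge does not.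

Now the charge on O4, the other atom to check. In the calculation, in rising order of the charge on O4 at the transition state: path 4, -0.48 e; path 3, -0.43 e; path 2, -0.39 e, and path 1, -0.38 e, about the same. Does the charge on O4 go along with the barrier here?

Among the four paths, in every pair that differs in both, the lower barrier in electronic energy above the separated molecules at ωB97M-V/def2-TZVP//B3LYP-D3(BJ)/def2-SVP in the gas phase goes with the more negative charge on O4 at the transition state; in one further pair the barrier differs though that charge does not.

Now the reaction energies of the four ring closures. Between the two ends of each path, in rising order of the reaction energy in electronic energy between the separate, relaxed molecules of the two sides at ωB97M-V/def2-TZVP//B3LYP-D3(BJ)/def2-SVP in the gas phase: path 4, -24.1 kcal/mol; path 3, -23.0 kcal/mol; path 1, 1.9 kcal/mol; path 2, 5.0 kcal/mol. Does the reaction energy go along with the barrier here?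

Among the four paths, the reaction energy between the separate, relaxed molecules of the two sides rises with the barrier in electronic energy above the separated molecules at ωB97M-V/def2-TZVP//B3LYP-D3(BJ)/def2-SVP in the gas phase.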